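Bonds to account for in `Br[c:1]1nc[cH:3][n:6][n:4]1.c1ccc(CC[C:2]#[CH:7])cc1>>Br[c:1]1nc[cH:3][c:2](CCc2ccccc2)[cH:7]1.[N:6]#[N:4]`: C1-C7 and C3-C2 form, C1-N4 and N6-C3 break. To keep the names straight, partner A is `Br[c:1]1nc[cH:3][n:6][n:4]1`, which bears C1, C3, N4 and N6, and partner B is `[CH:7]#[C:2]CCc1ccccc1`, which bears C2 and C7. Partner A is a six-membered ring with three nitrogens, and N4 and N6 are neighbours in it. Those two leave as `N#N`. Bromine sits on C1, whereas C3 carries a hydrogen. On partner B, C7 is the terminal alkyne carbon with its hydrogen, and C2 carries the chain that ends in the phenyl ring. The new ring of `Br[c:1]1[cH:7][c:2](CCc2ccccc2)[cH:3]cn1` holds C1, C3, C2 and C7 plus the nitrogen and the carbon that stay out of the bond changes.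

As drawn, from left to right, this step is a Diels-Alder reaction of a triazine or pyridazine with an alkyne in which dinitrogen leaves in the same kinetic step. From the saddle point the path followed at this level leads down to the aromatic ring and dinitrogen and passes the bicyclic adduct's geometry without stopping at a minimum.

Now the open questions. The two alkyne ends differ, one bearing hydrogen and one the chain, and the two ring carbons differ too, one bearing bromine. Do C1-C7 and C3-C2 then build at the same pace, or does one run ahead? Do C1-N4 and N6-C3 start to go while those two are building, and how far have they got at the saddle point? Which partner hands electrons to which?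

For talking about progress: by bond order is meant the Wiberg bond order in the IAO basis, by charge the IAO charge, at B3LYP-D3(BJ)/def2-SVP. Start with geometry: the saddle point shows lengths of 2.13 Å for C1-C7 and 2.18 Å for C3-C2 and 1.39 Å for C1-N4 and 1.38 Å for N6-C3 at the transition state. For comparison, the ring has C1-N4 measuring 1.33 Å at the reactant end of the path and N6-C3 measuring 1.33 Å. On the new bonds, C1-C7 has covered 27% of the way to its product bond order at the transition state, and C3-C2 has covered 25% of the way to its product bond order. In the same structure, the bond order of C1-C7 at the transition state, 0.37, and that of C3-C2, 0.34, are about the same. C1-C7 and C3-C2 are about equally far along at the transition state, and along the path C1-C7 and C3-C2 change together. On the ring bonds, C1-N4 has covered 16% of the way to its product bond order at the transition state, and N6-C3 has covered 16% of the way to its product bond order. At the transition state, C1-N4 and N6-C3 are about equally far along. Across the two pairs, along the path C1-N4 lags behind C1-C7, and along the path C3-C2 changes before N6-C3. Does the path run as one smooth event, or in parts? The path runs in two stages through a single transition state, with no minimum between them. Where does the saddle point sit between the two ends? The saddle point is early, and the four forming and breaking bonds have made 21% of their change in bond order on average at the transition state.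

Which partner gives electrons? The gap from the HOMO of partner A to the LUMO of partner B at B3LYP-D3(BJ)/def2-SVP, 6.7 eV, is larger than the gap from the HOMO of partner B to the LUMO of partner A at B3LYP-D3(BJ)/def2-SVP, 4.1 eV. At the saddle point, partner B has given up 0.09 e of charge at the transition state.

How high is the climb? Unless the sentence names something else, read every energy as free energy (low modes after Grimme, 1 M) at ωB97M-V/def2-TZVP on geometries from B3LYP-D3(BJ)/def2-SVP in the gas phase and every barrier as measured from the complex of the two partners. The calculation gives a 31.7 kcal/mol barrier at ωB97M-V/def2-TZVP//B3LYP-D3(BJ)/def2-SVP in the gas phase, in free energy (low modes after Grimme, 1 M), above the complex of the two partners. And the end of the step? It lands at a reaction energy of -98.8 kcal/mol at ωB97M-V/def2-TZVP//B3LYP-D3(BJ)/def2-SVP in the gas phase, in free energy (low modes after Grimme, 1 M), between the minima at the two ends of the path.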